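Start with the groups on the drawing: `Fc1ccc([C@@:4]23O[C@@H:9]([CH:7]=[CH:8]2)[C:5](C(F)(F)F)=[C:3]3C(F)(F)F)cc1>>Fc1ccc(-[c:4]2o[cH:9][c:5](C(F)(F)F)[c:3]2C(F)(F)F)cc1.[CH:8]#[CH:7]`. As drawn, from left to right, this step is a retro-Diels-Alder loss of an alkyne from a 7-oxanorbornadiene to a furan.

The reactant has two bridgehead carbons, C4 and C9. C4 carries the para-fluorophenyl group and has no hydrogen. C9 carries one hydrogen. Three links run between these two carbons. One link is a single oxygen atom, bonded to both. Another is the pair C7 and C8, joined by a double bond, with one hydrogen on each carbon; C8 is attached to C4, and C7 is attached to C9. The remaining link is the pair C3 and C5, also joined by a double bond, with a trifluoromethyl group on each carbon; C3 is attached to C4, and C5 is attached to C9. The carbon holding the aryl group is therefore bonded directly to a carbon holding a trifluoromethyl group, while the carbon holding the bridgehead hydrogen is bonded directly to the other one.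

Two bonds break, C4-C8 and C9-C7, and no bond forms between atoms that were unconnected. The pair C7 and C8 leaves as a separate molecule, acetylene, with its two hydrogens, and C7-C8 becomes a triple bond. In the fragment that remains, C4-C3 rises to a double bond, C5-C9 rises to a double bond, and C3-C5 drops to a single bond. The new ring system is a flat-drawn furan of five atoms: the oxygen, C4, C3, C5 and C9. C4 now bears the aryl group as its one substituent, and C9 bears its hydrogen.

In this class one molecule passes through the saddle point; level, geometries and harmonic frequencies: B3LYP-D3(BJ)/def2-SVP; an ideal gas, 298.15 K, 1 atm; barriers count from the reactant at its lowest located minimum. The Gibbs free energy of activation is the electronic barrier plus the changes in zero-point energy and thermal enthalpy, plus the entropy term, which is minus the temperature times the change in entropy. The barrier goes from 33.9 kcal/mol in electronic energy to 31.2 kcal/mol in free energy: by -2.7 kcal/mol. One molecule keeps its translation and nearly all its rotation: the entropy term alone comes to -0.3 kcal/mol. 196 reactions of the class are counted: their median correction is -3.8 kcal/mol, and four of five run from -4.4 kcal/mol to -3.0 kcal/mol; here it lies over that range. Taking 3.8 kcal/mol off the electronic barrier of each of these reactions gave the one in free energy to within 0.8 kcal/mol in at least four cases in five: the margin to keep. Here: 33.9 kcal/mol less 3.8 kcal/mol leaves 30.1 kcal/mol, against 31.2 kcal/mol computed: 1.1 kcal/mol apart, outside the margin.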